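When the diene `c1ccc([C:9]2=[CH:2]C[CH:6]=[CH:8]2)cc1` meets the aldehyde `FC(F)[CH:4]=[O:7]`, which bonds change, and how high is the barrier on each possible path?

Two bonds have to form, one from C4 and one from O7, and C4-O7 drops to a single bond. On the diene side, the new bonds go to C2 and C6. C2-C9 and C8-C6 drop to single bonds, and C9-C8 rises to a double bond. The phenyl group stands on C9, and C2 is joined directly to that carbon, while C6 is joined to it through C8. That gives a fork with two pairings of atoms. In the meta pairing, C2-C4 and C6-O7 form, as in `c1ccc([C:9]2=[CH:2]C[CH:6]=[CH:8]2)cc1.FC(F)[CH:4]=[O:7]>>FC(F)[C@@H:4]1[C@H:2]2C[C@H:6]([CH:8]=[C:9]2c2ccccc2)[O:7]1`. In the para pairing, C6-C4 and C2-O7 form, as in `c1ccc([C:9]2=[CH:2]C[CH:6]=[CH:8]2)cc1.FC(F)[CH:4]=[O:7]>>FC(F)[C@@H:4]1[C@H:6]2C[C@H:2]([C:9](c3ccccc3)=[CH:8]2)[O:7]1`. Each pairing comes in two forms, named endo and exo, with the difluoromethyl group as the reference. That makes four paths, and their products are `FC(F)[C@H]1O[C@H]2C=C(c3ccccc3)[C@@H]1C2` for endo meta, `FC(F)[C@@H]1O[C@H]2C=C(c3ccccc3)[C@@H]1C2` for exo meta, `FC(F)[C@H]1O[C@@H]2C[C@H]1C=C2c1ccccc1` for endo para and `FC(F)[C@H]1O[C@H]2C[C@@H]1C=C2c1ccccc1` for exo para. At each transition state the reacting atoms form a ring of six atoms.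

So the open questions are these. How far has each new bond come at each transition state? How high is each barrier? Can the two meta paths be told apart?

We need a measure for the new bonds: by bond order is meant the Wiberg bond order in the IAO basis, at B3LYP-D3(BJ)/def2-SVP. Take the endo meta path. C2-C4 stands at 53% of its change in bond order at the transition state of the endo meta path, and C6-O7 stands at 28% of its change in bond order. Now for the heights; what follows is electronic energy at ωB97M-V/def2-TZVP on geometries from B3LYP-D3(BJ)/def2-SVP in the gas phase, with each barrier counted from the separated molecules, wherever nothing else is named. The endo meta path has a barrier of 10.8 kcal/mol in electronic energy above the separated molecules at ωB97M-V/def2-TZVP//B3LYP-D3(BJ)/def2-SVP in the gas phase on the endo meta path.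

Now the exo meta path. C2-C4 stands at 56% of its change in bond order at the transition state of the exo meta path, and C6-O7 stands at 26% of its change in bond order. This path has a barrier of 11.0 kcal/mol in electronic energy above the separated molecules at ωB97M-V/def2-TZVP//B3LYP-D3(BJ)/def2-SVP in the gas phase on the exo meta path.

With the atoms paired the other way, we reach the endo para path. C6-C4 stands at 51% of its change in bond order at the transition state of the endo para path, and C2-O7 stands at 34% of its change in bond order. This path shows a barrier of 12.0 kcal/mol in electronic energy above the separated molecules at ωB97M-V/def2-TZVP//B3LYP-D3(BJ)/def2-SVP in the gas phase on the endo para path.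

Then the exo para path. C6-C4 stands at 52% of its change in bond order at the transition state of the exo para path, and C2-O7 stands at 34% of its change in bond order. Here the calculation has a barrier of 14.3 kcal/mol in electronic energy above the separated molecules at ωB97M-V/def2-TZVP//B3LYP-D3(BJ)/def2-SVP in the gas phase on the exo para path.

What about the two meta paths, side by side? The barrier in electronic energy above the separated molecules at ωB97M-V/def2-TZVP//B3LYP-D3(BJ)/def2-SVP in the gas phase of the endo meta path and that of the exo meta path lie 0.2 kcal/mol apart, which counts as about the same. In the calculation, the endo meta path and the exo meta path lie too close to name a winner.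

How do the pairings compare under one name? For the endo paths, the barrier in electronic energy above the separated molecules at ωB97M-V/def2-TZVP//B3LYP-D3(BJ)/def2-SVP in the gas phase on the endo meta path, 10.8 kcal/mol, is lower than that on the endo para path, 12.0 kcal/mol. For the exo paths, the barrier in electronic energy above the separated molecules at ωB97M-V/def2-TZVP//B3LYP-D3(BJ)/def2-SVP in the gas phase on the exo para path, 14.3 kcal/mol, is higher than that on the exo meta path, 11.0 kcal/mol.

Where does each transition state stand along its path? The transition state is central in all four paths. And how evenly do the two new bonds grow? In rising order of the synchronicity at the transition state: the exo meta path, 0.63; the endo meta path, 0.69; the endo para path, 0.80, and the exo para path, 0.80, about the same. Which bond has come further on the exo paths? C2-C4 is further along than C6-O7 at the transition state of the exo meta path, and C6-C4 is further along than C2-O7 at the transition state of the exo para path. And on the endo meta path? At the transition state of the endo meta path, C6-O7 is less advanced than C2-C4.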